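Two bonds concern me in `c1ccccc1/C(c1cc[c:4](cc1)[O-:8])=C(/CC)c1ccccc1.[Br:6][CH2:1]c1ccc(F)cc1>>[O:8]([CH2:1]c1ccc(cc1)F)[c:4]1ccc(cc1)/C(=C(\CC)c1ccccc1)c1ccccc1.[Br-:6]`: O8-C1 must form and C1-Br6 must break. The drawing shows a halide displacement at carbon by an aryloxide. Now I read the partners. In the substrate, O8 sits on the ring carbon C4 and bears the minus sign. The double bond and its phenyl rings belong to the substrate too, but none of their atoms is bonded to O8. In the fluorobenzyl bromide, C1 is a methylene carbon. It holds two hydrogens, Br6 and a ring with fluorine in the para position. In the product, O8 is bonded to both C4 and C1, and Br6 stands alone as bromide. So I have three atoms to watch: O8, C1 and Br6.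

I commit to a list of questions. How long is C1-Br6 in the reactant? How long are both reacting bonds at the transition state? How long is the new bond in the product? I take them one at a time.

The reactant has C1-Br6 measuring 1.98 Å at the path's reactant end. I move to the saddle point, which has lengths of 2.11 Å for O8-C1 and 2.45 Å for C1-Br6 in the transition structure. Beside it I set the product, with an O8-C1 distance of 1.44 Å at the product end.

Lengths alone leave me short, so I turn to bonding. For this, GFN2-xTB supplied the Wiberg bond orders and the charges. How much bonding do the two reacting pairs of atoms show at the transition state? The computed structure has an O8-C1 bond order of 0.27 at the saddle point and a C1-Br6 bond order of 0.48. What about C4-O8, which is drawn single on both sides? In the calculation I find a C4-O8 bond order of 1.32.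

Next, which partner gives electrons? The substrate has given up charge at the saddle point, and the fluorobenzyl bromide has taken up charge at the transition state.

One question remains: how high is the step? The neural network potential OrbMol v2 supplied both energies and geometries. One convention governs the energy: counting starts at the complex of the two partners, in gas-phase electronic energy, unless noted. For this step I arrive at a barrier that comes to 11.6 kcal/mol. The path began from a single starting conformer. The potential was built to copy ωB97M-V/def2-TZVPD.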